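`N#[C:9][C@H:3](O)[C:4](=O)[OH:5]`

A: Start with the bonds. O5-C9 forms. C3-C9 breaks, and C4-O5 breaks as well. In the drawn structures C3-C4 rises to a double bond.

B: So the reactant `N#[C:9][C@H:3](O)[C:4](=O)[OH:5]` splits into two molecules?

A: Yes. C3 and C4 stay joined and leave as `O=[C:4]=[CH:3]O`. The hydroxyl oxygen O5 goes over from the acid carbon C4 to the cyano carbon C9, and these two atoms leave as `N#[C:9][OH:5]`.

B: Which atoms take part at the saddle point?

A: C3, C4, O5 and C9. At the saddle point the reacting atoms form a ring of four atoms.

B: Then the open questions. How high is the barrier for this exchange? How large is the reaction energy? And how does each number differ when other levels are applied to the same optimised structures?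

A: The convention comes before any energy: the level is B3LYP-D3(BJ)/def2-SVP in the gas phase and the energies are given in electronic energy, unless something else is named; a barrier is counted from the minimum at the reactant end of the path.

B: And the barrier at the level that found the structures?

A: For the saddle point the calculation gives an 83.1 kcal/mol barrier in electronic energy above the minimum at the reactant end of the path at B3LYP-D3(BJ)/def2-SVP in the gas phase.

B: And between the two ends?

A: There it finds a reaction energy in electronic energy between the minima at the two ends of the path at B3LYP-D3(BJ)/def2-SVP in the gas phase that comes to 46.1 kcal/mol.

B: Now leave out the dispersion term and keep the structures. What comes out?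

A: A single point on each structure yields an 83.5 kcal/mol barrier in electronic energy above the minimum at the reactant end of the path at B3LYP/def2-SVP//B3LYP-D3(BJ)/def2-SVP in the gas phase.

B: How does that shift count?

A: As for the term itself, at B3LYP-D3(BJ)/def2-SVP, in electronic energy, the D3(BJ) dispersion term moves the barrier, counted from the minimum at the reactant end of the path, by 0.5 kcal/mol, which counts as about the same.

B: The reaction energy there?

A: The same single points give a reaction energy in electronic energy between the minima at the two ends of the path at B3LYP/def2-SVP//B3LYP-D3(BJ)/def2-SVP in the gas phase that comes to 46.2 kcal/mol.

B: That leaves the remaining level. What is its barrier?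

A: Its single points lead to an 86.4 kcal/mol barrier in electronic energy above the minimum at the reactant end of the path at M06-2X/def2-TZVP//B3LYP-D3(BJ)/def2-SVP in the gas phase.

B: Which way is the shift, and by how much?

A: Set against B3LYP-D3(BJ)/def2-SVP, M06-2X/def2-TZVP//B3LYP-D3(BJ)/def2-SVP raises the barrier, counted from the minimum at the reactant end of the path, by 3.3 kcal/mol, both in electronic energy in the gas phase.

B: And its reaction energy?

A: The two end minima are separated by a reaction energy in electronic energy between the minima at the two ends of the path at M06-2X/def2-TZVP//B3LYP-D3(BJ)/def2-SVP in the gas phase that comes to 49.1 kcal/mol.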